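In `[CH:4]#[N+:8][O-:7].C[N:2](C)/[CH:6]=[CH:5]/C=O>>C[N:2](C)[C@@H:6]1[CH:4]=[N:8][O:7][C@H:5]1C=O`, the reacting carbon C4 of `[CH:4]#[N+:8][O-:7]` bears a single hydrogen, and in `C[N:2](C)/[CH:6]=[CH:5]/C=O` the two alkene carbons bear a dimethylamino group, through N2 on C6, and a formyl group on C5. The step drawn here, read from left to right, is a 1,3-dipolar cycloaddition of a nitrile oxide to an alkene. The nitrile oxide is a chain of three atoms, C4, N8 and O7, with a triple bond C4-N8, a formal positive charge on N8 and a formal negative charge on O7. The alkene is drawn with its dimethylamino and formyl groups trans across the double bond C6-C5. The product `C[N:2](C)[C@@H:6]1[CH:4]=[N:8][O:7][C@H:5]1C=O` is a single neutral molecule built on a five-membered ring of C4, N8, O7, C5 and C6. Two bonds are new on the product side: C4-C6 forms between the nitrile oxide carbon and the alkene carbon with the dimethylamino group, and O7-C5 forms between the nitrile oxide oxygen and the alkene carbon with the formyl group. No bond breaks outright in the drawing: C4-N8 drops to a double bond, and C6-C5 drops to a single bond. The formal charges on N8 and O7 are gone from the product. The product is drawn with a defined configuration at C5 and C6, its two stereocentres. The class is one in which two molecules become one; both reaction energies are differences between the separate, relaxed molecules of the two sides, product side less reactant side; energies, geometries and harmonic frequencies alike come from B3LYP-D3(BJ)/def2-SVP, gas phase; each species counts as an ideal gas at 1 atm, 298.15 K. A correction of +16.0 kcal/mol leads from this step's reaction energy of -24.4 kcal/mol in electronic energy to -8.4 kcal/mol in free energy. By itself the entropy term is +13.7 kcal/mol: of two molecules' translation and rotation only one molecule's is left in the product; the rest of the correction, +2.3 kcal/mol, is zero-point energy and thermal enthalpy. Leaving the class aside and counting all 22,021 computed steps in which two molecules become one, none larger than 28 non-hydrogen atoms, the median of the corrections is +18.1 kcal/mol and four in five fall between +16.1 kcal/mol and +19.7 kcal/mol; for a similar step of a class not counted here: add 18.1 kcal/mol to its electronic reaction energy; margin 2.0 kcal/mol. That count is mostly of cycloadditions, though, and a whole class of any kind can lie outside its margin, often at about 15 kcal/mol. The 1,539 steps counted for this class have their median correction at +17.3 kcal/mol, and four in five of the corrections lie between +15.4 kcal/mol and +18.5 kcal/mol; the step told here stands inside that range. The class's rule gives a further step's reaction energy in free energy as its electronic reaction energy plus 17.3 kcal/mol, give or take 1.9 kcal/mol, that range's farthest reach from its median; it is the correction's spread that the margin measures: how accurate the reaction energy is at this level is another matter. The coarser rule, worked on this step, gives -6.3 kcal/mol where the calculation has -8.4 kcal/mol: 2.1 kcal/mol apart, outside the coarser rule's margin of 2.0 kcal/mol. With the class known, -24.4 kcal/mol plus 17.3 kcal/mol comes to -7.1 kcal/mol, which leaves 1.3 kcal/mol to the computed -8.4 kcal/mol, inside the class's margin of 1.9 kcal/mol; on this step the class's rule is the closer of the two. For steps much like this one the more reliable ωB97M-V/def2-TZVP puts the electronic reaction energy about 10 kcal/mol lower than B3LYP-D3(BJ)/def2-SVP does, which would make it about -34 kcal/mol for this step.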